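In `[H]/[N:8]=[C:4](\N)[CH2:9][CH:1](N=C)[CH3:6]>>C=N[CH:1]=[CH2:6].N[C:4]([NH2:8])=[CH2:9]`, the reacting atoms carry an amidine group at C4 and a methyleneamino group at C1. What is called its class here: steps of two public data sets, computed anew, whose bonds form, break and change in order between the same elements and in the same pattern as this one's. The carbon chain of the reactant runs from C4 through the methylene carbon C9 and the methine carbon C1 to the methyl carbon C6. C4 bears an amino group and is doubly bonded to N8, which carries one hydrogen. C1 bears one hydrogen and the nitrogen of the methyleneamino group, whose own carbon-nitrogen double bond stays outside the set of changing bonds. H6 is one of the three hydrogens of the methyl group on C6. Along the drawn chain, four atoms separate N8 from H6: C4, C9, C1 and C6. Two bonds break in this step. C9-C1 breaks, and the chain separates into one fragment holding C4 and C9 and another holding C1 and C6. H6-C6 breaks as well. One bond forms: N8-H6, which places H6 on the imine nitrogen. At the saddle point the six reacting atoms N8, C4, C9, C1, C6 and H6 form a ring. Three other bonds change order. C1-C6 rises to a double bond. In the product `[CH2:6]=[CH:1]N=C`, the methyleneamino group therefore stands on an alkene carbon, and C6 is a terminal methylene carbon. C4-C9 rises to a double bond, and C4-N8 drops to a single bond. In the product `[CH2:9]=[C:4](N)[NH2:8]`, C4 bears two amino groups, one of them built on N8, and C9 is a terminal methylene carbon. Gas phase, electronic energies, barriers from the minimum at the reactant end of the path; the geometries come from B3LYP-D3(BJ)/def2-SVP. -0.7 kcal/mol: by so much this step's barrier moves from B3LYP/def2-SVP, 56.8 kcal/mol, to B3LYP-D3(BJ)/def2-SVP, 56.1 kcal/mol. Its class, 41 steps computed alike, has a median of -0.8 kcal/mol for that change, with eight of ten from -1.3 kcal/mol to -0.3 kcal/mol: this step lies inside that span. A next step of this class computed alike: its barrier at B3LYP/def2-SVP plus the class's median, give or take 0.5 kcal/mol, is what to expect at B3LYP-D3(BJ)/def2-SVP: it held in eight of ten or more of these steps. On this step itself 56.8 kcal/mol with the median added gives 56.0 kcal/mol, 0.1 kcal/mol from the 56.1 kcal/mol at B3LYP-D3(BJ)/def2-SVP: within that allowance; with nothing added the two barriers lie 0.7 kcal/mol apart; this step is itself among the 41 steps counted.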